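Take the reaction as drawn, and read off which groups sit on the reacting atoms: `CC(=O)N(C)c1cc[c:2]([O:4][C:6](C)=[S:5])cc1>>CC(=O)N(C)c1cc[c:2]([S:5][C:6](C)=[O:4])cc1`. The step drawn here, read from left to right, is a 1,3 shift of an aryl group from oxygen to sulfur in O-aryl thiono compounds.

What do you find on the left side? C2 is a carbon of a benzene ring, and it carries O4. O4 is bonded to C6, and C6 bears a methyl group and a double bond to S5. S5 has C6 as its one partner. The molecule is a thiono ester of acetic acid, with the ring on its single-bonded oxygen.

What stands around C2? The ring carbons on either side of it each carry a hydrogen. Para to C2 the ring bears a nitrogen, and that nitrogen has a methyl group and an acetyl group on it, which makes it an amide nitrogen joined directly to the ring.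

And the right side? C2 carries S5, S5 is bonded to C6, and C6 bears its methyl group and a double bond to O4. O4 has C6 as its one partner. You are now looking at a thioester, with the ring on its sulfur, and you can count the same atoms on both sides: the two molecules are isomers.

Which bonds differ? C2-S5 is the new bond, between a ring carbon and sulfur. C2-O4 is lost. At C6, O4-C6 rises to a double bond, and C6-S5 drops to a single bond.

All energies are electronic energies in the gas phase; one set of geometries, optimised at B3LYP-D3(BJ)/def2-SVP, serves both levels; reaction energies are differences between the reactant and the product, each at its lowest located minimum. The reaction energy of this step is -11.0 kcal/mol at B3LYP-D3(BJ)/def2-SVP, -13.4 kcal/mol at B3LYP-D3(BJ)/def2-TZVP, a shift of -2.4 kcal/mol. Among the 253 steps counted for this class, the same change of level shifts the reaction energy by -2.4 kcal/mol in the median, by -2.9 kcal/mol to -2.2 kcal/mol in eight of ten; among those counted, this step lies inside that span. For a further step in this class, the class's rule gives that step's reaction energy at B3LYP-D3(BJ)/def2-TZVP as the one at B3LYP-D3(BJ)/def2-SVP less 2.4 kcal/mol, with a margin of 0.5 kcal/mol, that span's farthest reach from its median; such a margin covers the move from one level to the other and says nothing of the error left at the second. Worked on this step, -11.0 kcal/mol less 2.4 kcal/mol makes -13.4 kcal/mol: the value at B3LYP-D3(BJ)/def2-TZVP, to the tenth; if the 2.4 kcal/mol is left out, the gap comes to 2.4 kcal/mol.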